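The forecaster reasoned at first sight that the molecule on the left should be a high-lying and very nucleophilic dipole because it carries no withdrawing group. We put the drawing on the board: `CC/[CH:9]=[N+:6](/C)[CH2-:3].C[CH:8]=[CH2:5]>>CC[C@H:9]1[N:6](C)[CH2:3][C@@H:8](C)[CH2:5]1`.

The step drawn here, read from left to right, is a 1,3-dipolar cycloaddition of an azomethine ylide to an alkene.

Partner A is `[CH2-:3]/[N+:6](C)=[CH:9]\CC`, which bears C3, N6 and C9, and partner B is `[CH2:5]=[CH:8]C`, which bears C5 and C8.

Let us read across the drawing slowly. In partner A, C9 carries an ethyl group, N6 carries a methyl group and a formal positive charge, and C3 is a bare methylene end with a formal negative charge. In partner B, C8 carries a methyl group and C5 is the terminal carbon. C9-C5 and C3-C8 are the two new bonds, and they close a ring of five atoms. C9-N6 drops to a single bond, and C5-C8 drops to a single bond. The path we follow is the exo one.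

We take the barrier next. The forecaster judged that the filled orbital of partner A and the empty orbital of partner B should govern the frontier gap, and that this interaction should be reasonable but not strong. The ethyl group on C9 and the methyl group on C8 were expected to add to the barrier. It reasoned that a free energy counted from the complex should also carry the lost rotational and translational freedom of the tight two-bond geometry.

Then the two ends of the dipole. The forecaster argued that C3 should carry the larger share of the negative charge, but, probably mistakenly, that its partner C8 should be the less electrophilic alkene carbon; in the usual picture the methyl group makes C8 the more electrophilic one. C9 should carry less charge, while C5, on the same probably mistaken premise, should have the larger empty-orbital coefficient. The forecaster concluded that these effects should partly cancel, and that the two forming bonds should be close in length, with C9-C5 slightly the shorter because it should be the freer approach. The forecaster reasoned that a strongly exothermic step should have long forming bonds and an early transition state.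

Now we turn to the calculation, and we begin with the height of the climb. Unless the sentence names something else, read every energy as free energy (harmonic, 1 atm) at ωB97X-D/def2-TZVP on geometries from B3LYP-D3(BJ)/def2-SVP in the gas phase and every barrier as measured from the complex of the two partners. One set of structures, the saddle point and the minima on both sides as optimised at B3LYP-D3(BJ)/def2-SVP, gives a barrier in free energy (harmonic, 1 atm) above the complex of the two partners in the gas phase of 6.7 kcal/mol at B3LYP-D3(BJ)/def2-SVP, 8.3 kcal/mol at B3LYP/6-31G(d), 6.4 kcal/mol at M06-2X/6-31G(d), 8.4 kcal/mol at ωB97M-V/def2-TZVP and 9.7 kcal/mol at ωB97X-D/def2-TZVP. The blind forecast of 20.0 kcal/mol for the barrier in free energy (harmonic, 1 atm) above the complex of the two partners at ωB97X-D/def2-TZVP//B3LYP-D3(BJ)/def2-SVP in the gas phase was 10.3 kcal/mol too high. For the step as a whole, the calculation has a reaction energy of -57.1 kcal/mol at ωB97X-D/def2-TZVP//B3LYP-D3(BJ)/def2-SVP in the gas phase, in free energy (harmonic, 1 atm), between the minima at the two ends of the path.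

What does it cost to bring the two partners into their saddle-point shapes? The electronic distortion energy of partner B at B3LYP-D3(BJ)/def2-SVP in the gas phase, 4.4 kcal/mol, is smaller than that of partner A, 7.9 kcal/mol. Between them we find an electronic interaction energy of -13.3 kcal/mol between the two distorted partners at the transition state at B3LYP-D3(BJ)/def2-SVP in the gas phase.

Next we go to the board and write down the lengths of the two new bonds. The optimised saddle point has a C9-C5 distance of 2.46 Å at the transition state. The forecast of 2.22 Å for C9-C5 was 0.24 Å too short. The same structure carries a C3-C8 distance of 2.51 Å. The forecast of 2.28 Å for C3-C8 was 0.23 Å too short. C3-C8 at the transition state, 2.51 Å, is longer than C9-C5, 2.46 Å. The path ends with a C9-C5 distance of 1.54 Å at the product end of the path and a C3-C8 distance of 1.54 Å.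

How far have the bonds come at the saddle point? Charges are IAO charges and bond orders are Wiberg bond orders in the IAO basis, at B3LYP-D3(BJ)/def2-SVP. We read there a bond order of 0.25 for C9-C5 at the transition state and a bond order of 0.25 for C3-C8. The old bonds stand beside them with a bond order of 1.32 for C9-N6 and a bond order of 1.68 for C5-C8. On average the two forming bonds stand at 23% of their change in bond order. At the transition state, C9-C5 and C3-C8 are about equally far along. As to the look of the saddle point, the blind forecast that the transition state would be early holds: the saddle point is early.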